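In the drawing `C[Si](C)(C)C[C@H:7]1[C:4](=O)[CH:5]=[C:3]1Cl>>C[Si](C)(C)C/[CH:7]=[C:3](\Cl)[CH:5]=[C:4]=O`, C7 carries one hydrogen and a trimethylsilylmethyl group, with a methylene between C7 and the silicon. On one side of C7 stands C4, the ketone carbon with its oxygen; on the other stands C3, which carries a chlorine. C5 carries one hydrogen, sits between C4 and C3, and is joined to C3 by a double bond. The starting material is a ketone whose carbonyl carbon belongs to a four-membered ring of carbons, with one carbon-carbon double bond in that ring. C7 is the stereocentre of the ring. The ring opens where C4-C7 breaks. In the same step C3-C7 rises to a double bond, C5-C3 drops to a single bond, and C4-C5 rises to a double bond. The product is an open chain. At one end of its unsaturated part, C4 now bears just C5 and the oxygen, each by a double bond, which puts two double bonds in a row at that carbon.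

A card (a summary in numbers, counted over reactions of one class) of this reaction's class rests on 31 reactions that we have computed ourselves; each is, as drawn, an electrocyclic ring opening of a cyclobutenone to a vinylketene; without exception they start from a cyclobutenone with one group or two groups at position 4 and a substituted alkyl group at position 3 or 4; for each the path counted is the one that forms the new stereogenic double bond in the (Z) form. A barrier counts from the minimum at the reactant end of the path; all energies are electronic, at ωB97M-V/def2-TZVP//B3LYP-D3(BJ)/def2-SVP in the gas phase. On the card the middle eight tenths of the barriers run from 24.9 kcal/mol to 32.5 kcal/mol, around a median of 30.5 kcal/mol. For a member left out, the estimate by the others' median lies 3.1 kcal/mol from its calculated barrier on the mean; it comes within two kcal/mol for 45% of the members. Left out in its turn, this reaction is given 30.7 kcal/mol. Calculated, this reaction's barrier is 24.2 kcal/mol. Among the card's barriers this one lies under the lower end of the span that holds eight of ten. The estimate came out 6.5 kcal/mol too high, a miss larger than the card's mean error of 3.1 kcal/mol. At the saddle point, for C4-C7 eight of ten of the card's reactions have 2.09 Å to 2.18 Å, the card estimates 2.12 Å, and the calculation gives 2.09 Å.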